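The bonds to be made in `COC(=O)[N:9]=[N+:6]=[N-:4].CO/[CH:7]=[CH:2]/C>>COC(=O)[N:9]1[N:6]=[N:4][C@@H:7](OC)[C@@H:2]1C` are N9-C2 and N4-C7. The labels are worth reading with care. N9 is the azide nitrogen that carries the ester group, N4 is the terminal nitrogen of the azide, and N6 stands between them. C2 is the alkene carbon with the methyl group, and C7 is the alkene carbon with the methoxy group. So N9 ends up on the methyl-bearing carbon and N4 on the methoxy-bearing carbon. Two bonds form, and nothing is drawn as breaking outright. C2-C7 drops to a single bond. N9-N6 drops to a single bond. N9, N6, N4, C7 and C2 make up a ring of five atoms in the product.

The step drawn here, read from left to right, is a 1,3-dipolar cycloaddition of an azide to an alkene.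

Before I plan around a number, I want to know what stands behind it. The saddle point and the minima on both sides were optimised at B3LYP-D3(BJ)/def2-SVP, and every other level in this account is a single point on those structures. How high is the barrier at the level of the optimisation? What does each of the other levels give for it? And what energy does the whole step give at each of them?

For what follows, unless something else is named, an energy here is an electronic energy at B3LYP-D3(BJ)/def2-SVP in the gas phase and a barrier is counted from the separated molecules. The optimised saddle point comes with a barrier of 16.0 kcal/mol at B3LYP-D3(BJ)/def2-SVP in the gas phase, in electronic energy, above the separated molecules. The first single point brings a barrier of 19.6 kcal/mol at B3LYP-D3(BJ)/def2-TZVP//B3LYP-D3(BJ)/def2-SVP in the gas phase, in electronic energy, above the separated molecules. A second yields a barrier of 21.7 kcal/mol at ωB97X-D/def2-SVP//B3LYP-D3(BJ)/def2-SVP in the gas phase, in electronic energy, above the separated molecules. The third returns a barrier of 25.5 kcal/mol at ωB97X-D/def2-TZVP//B3LYP-D3(BJ)/def2-SVP in the gas phase, in electronic energy, above the separated molecules. The fourth and last single point arrives at a barrier of 26.7 kcal/mol at M06-2X/def2-TZVP//B3LYP-D3(BJ)/def2-SVP in the gas phase, in electronic energy, above the separated molecules.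

Now the whole step, from the azide and the alkene to the closed ring. The calculation gives a -29.0 kcal/mol reaction energy at B3LYP-D3(BJ)/def2-SVP in the gas phase, in electronic energy, between the separate, relaxed molecules of the two sides. The first single point brings a -22.7 kcal/mol reaction energy at B3LYP-D3(BJ)/def2-TZVP//B3LYP-D3(BJ)/def2-SVP in the gas phase, in electronic energy, between the separate, relaxed molecules of the two sides. The second yields a -35.0 kcal/mol reaction energy at ωB97X-D/def2-SVP//B3LYP-D3(BJ)/def2-SVP in the gas phase, in electronic energy, between the separate, relaxed molecules of the two sides. The third returns a -28.6 kcal/mol reaction energy at ωB97X-D/def2-TZVP//B3LYP-D3(BJ)/def2-SVP in the gas phase, in electronic energy, between the separate, relaxed molecules of the two sides. The fourth arrives at a -28.3 kcal/mol reaction energy at M06-2X/def2-TZVP//B3LYP-D3(BJ)/def2-SVP in the gas phase, in electronic energy, between the separate, relaxed molecules of the two sides.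

Back to the barrier, this time with each single point held against the level of the optimisation. For the first single point, set against B3LYP-D3(BJ)/def2-SVP, B3LYP-D3(BJ)/def2-TZVP//B3LYP-D3(BJ)/def2-SVP raises the barrier, counted from the separated molecules, by 3.6 kcal/mol; both barriers are in electronic energy in the gas phase. For the second, set against B3LYP-D3(BJ)/def2-SVP, ωB97X-D/def2-SVP//B3LYP-D3(BJ)/def2-SVP raises the barrier, counted from the separated molecules, by 5.7 kcal/mol; both barriers are in electronic energy in the gas phase. For the third, set against B3LYP-D3(BJ)/def2-SVP, ωB97X-D/def2-TZVP//B3LYP-D3(BJ)/def2-SVP raises the barrier, counted from the separated molecules, by 9.5 kcal/mol; both barriers are in electronic energy in the gas phase. And for the fourth, set against B3LYP-D3(BJ)/def2-SVP, M06-2X/def2-TZVP//B3LYP-D3(BJ)/def2-SVP raises the barrier, counted from the separated molecules, by 10.7 kcal/mol; both barriers are in electronic energy in the gas phase.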